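In `C[N:4]=[N+:7]=[N-:2].COC(=O)C[C:9]#[C:8]C>>COC(=O)C[c:9]1[n:4](C)[n:7][n:2][c:8]1C`, N4-C9 and N2-C8 are the bonds that have to be made. As drawn, from left to right, this step is a 1,3-dipolar cycloaddition of an azide to an alkyne. The azide, `C[N:4]=[N+:7]=[N-:2]`, is a chain of three nitrogens: N4 carries a methyl group and a double bond to N7, N7 bears the formal positive charge and a double bond to N2, and N2, the terminal atom, bears the formal negative charge. The alkyne, `COC(=O)C[C:9]#[C:8]C`, has its triple bond between C9 and C8; C8 carries a methyl group, and C9 carries a methylene group joined to the carbonyl carbon of a methyl ester. The product, `COC(=O)C[c:9]1[n:4](C)[n:7][n:2][c:8]1C`, is a triazole with no formal charges, a five-membered ring running N4, N7, N2, C8, C9 and back to N4. The triple bond C9-C8 and the double bonds N4-N7 and N7-N2 of the reactants have become ring bonds. The methyl group on N4 and the methylene group on C9 stand on neighbouring ring atoms, and the methyl group on C8 stands beside N2.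

Barriers are told in electronic energy, at B3LYP-D3(BJ)/def2-SVP; nothing was optimised in a solvent model: the gas-phase geometries are kept, and the energy in such a model is computed on them as they are; the zero of every barrier is the separated molecules. For this step a barrier of 16.6 kcal/mol in a conductor-like polarizable continuum model of acetonitrile stands beside one of 15.8 kcal/mol in the SMD (solvation model based on density) continuum model of acetonitrile: the change of model shifts the barrier by -0.8 kcal/mol. Among the steps counted for the class, 465 in all, the median of the shifts is -1.1 kcal/mol, and -1.3 kcal/mol to -0.8 kcal/mol is the span of eight in ten; this step, itself counted, lies at the upper edge of that span. For a further step that belongs to this class, its barrier in the conductor-like model of acetonitrile less 1.1 kcal/mol stands for the one in the SMD model of acetonitrile; the margin on that is 0.3 kcal/mol (so far does the span reach from its median); what the margin covers is the shift's spread among the counted steps, not a model's error. This step's barrier by the rule is 16.6 kcal/mol less 1.1 kcal/mol, which is 15.5 kcal/mol; the barrier computed in the SMD model of acetonitrile is 15.8 kcal/mol; the gap, 0.3 kcal/mol, lies inside the margin; the barrier in the conductor-like model of acetonitrile, left as it is, lies 0.8 kcal/mol from the value computed in the SMD model of acetonitrile.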